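`COC(=O)C[C:7]#[N+:2][S-:8].c1coc([C:6]#[CH:3])n1>>COC(=O)C[c:7]1[n:2][s:8][c:6](-c2ncco2)[cH:3]1`

`Fc1ccccc1[C:7]#[N+:2][S-:8].c1coc([C:6]#[CH:3])n1>>Fc1ccccc1-[c:7]1[n:2][s:8][c:6](-c2ncco2)[cH:3]1`

The two reactions shown share their class: either one, taken from left to right as drawn, is a 1,3-dipolar cycloaddition of a nitrile sulfide to an alkyne.

The single change between the two reactions is the group on C7: a (methoxycarbonyl)methyl group in the (methoxycarbonyl)methyl member, a 2-fluorophenyl group in the 2-fluorophenyl member. The left-hand side of each reaction holds two molecules. One is the nitrile sulfide, with C7 triply bonded to N2, a formal positive charge on N2, and a formal negative charge on the terminal S8. The other, the same in both members, is the alkyne, with its terminal carbon C3 triply bonded to C6, which bears an oxazole ring. The right-hand side of each reaction holds one molecule, uncharged, with a new five-membered ring that runs C7, N2, S8, C6, C3. Two bonds form, C7-C3 and S8-C6, and they close this ring. C7-N2 and C3-C6, both triple on the left-hand side, are drawn as ring bonds of double-bond type on the right-hand side. No connection between two atoms is gone. On both sides the varied group stands directly on C7, an atom whose bonds change. In the (methoxycarbonyl)methyl member, its methylene carbon is the atom attached to C7, and the ester group stands on that methylene carbon. In the 2-fluorophenyl member, a benzene ring carbon is attached to C7, and the fluorine stands on the neighbouring ring carbon.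

Which member has the lower, that is the more negative, reaction energy is said only for differences above 1.0 kcal/mol; the four numbers rest on the structures optimised at B3LYP-D3(BJ)/def2-SVP; neither the kind of energy nor the medium changes: each number is an electronic reaction energy in the gas phase; a reaction energy is, for both members, the difference between the separate, relaxed molecules of the two sides, left-hand side subtracted from right-hand side.

Taken at B3LYP-D3(BJ)/def2-SVP, the reaction energy is -88.2 kcal/mol in the (methoxycarbonyl)methyl member's case and -85.7 kcal/mol in the 2-fluorophenyl member's; the two differ by 2.5 kcal/mol, with the (methoxycarbonyl)methyl member the lower.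

At ωB97M-V/def2-TZVP the (methoxycarbonyl)methyl member shows a reaction energy of -93.3 kcal/mol, the 2-fluorophenyl member one of -91.7 kcal/mol, so that the (methoxycarbonyl)methyl member lies 1.6 kcal/mol lower.

Run the 2-fluorophenyl member's reaction forwards and the (methoxycarbonyl)methyl member's backwards, on paper: the energy of that exchange is the 2-fluorophenyl member's reaction energy less the (methoxycarbonyl)methyl member's.

As the level changes, the (methoxycarbonyl)methyl member's reaction energy shifts by -5.1 kcal/mol, the 2-fluorophenyl member's by -6.0 kcal/mol; with its sign, the difference is +2.5 kcal/mol before and +1.6 kcal/mol after the change, 0.9 kcal/mol apart.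

From 325 reactions of this class 434 pairs were formed and counted: a reaction energy shifts by 6.5 kcal/mol in the median, a difference by 0.5 kcal/mol (sizes only); eight in ten differences change by 1.1 kcal/mol at most; 229 pairs can be ranked at B3LYP-D3(BJ)/def2-SVP, and at ωB97M-V/def2-TZVP the ranking is unchanged in 199, reversed in 6 and lost, as too close, in 24; this pair was itself counted for the class.

Looking ahead to the next pair of this class, the difference at B3LYP-D3(BJ)/def2-SVP serves as the estimate at ωB97M-V/def2-TZVP, to within 1.1 kcal/mol eight times out of ten; in 199 of the 229 ranked pairs the lower member stays the same; one reaction energy alone shifts by 6.5 kcal/mol in the median, at least double the 0.5 kcal/mol of a difference; agreement between the two settings is counted; the accuracy of either level is a separate matter.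

The rule, applied to this pair, misses by 0.9 kcal/mol, within the 1.1 kcal/mol allowed; the (methoxycarbonyl)methyl member stays the lower member, at B3LYP-D3(BJ)/def2-SVP and at ωB97M-V/def2-TZVP.

How often such an estimate holds was counted on some computed cases of the class; for further cases it may hold less often.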